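`FC(F)(F)[C:1]([CH:7]=[CH2:8])=[O:4].C1C[CH:9]=[CH:5]1`

The bonds of this step change around a ring of six atoms, O4, C1, C7, C8, C5 and C9, and the step as drawn is `FC(F)(F)[C:1]([CH:7]=[CH2:8])=[O:4].C1C[CH:9]=[CH:5]1>>FC(F)(F)[C:1]1=[CH:7][CH2:8][C@@H:5]2CC[C@@H:9]2[O:4]1`. As drawn, from left to right, this step is a hetero-Diels-Alder reaction of a heterodiene with an alkene.

On the left stand two molecules. One, `[CH2:8]=[CH:7][C:1](=[O:4])C(F)(F)F`, is a vinyl ketone with a trifluoromethyl group on the carbonyl carbon C1. Its heterodiene is the chain C8, C7, C1, O4, with double bonds drawn at C8-C7 and C1-O4 and a single bond between them at C7-C1. The other, `[CH:9]1=[CH:5]CC1`, is cyclobutene, a four-membered carbon ring whose one double bond, C5-C9, is the alkene of the step. On the right stands one molecule, `FC(F)(F)[C:1]1=[CH:7][CH2:8][C@@H:5]2CC[C@@H:9]2[O:4]1`: a six-membered ring holding the oxygen O4, fused along C5-C9 to a four-membered carbon ring. Two bonds are new on the product side. C8-C5 closes one end of the six-membered ring, and O4-C9 closes the other. No bond between two atoms is gone altogether. C8-C7 drops to a single bond, C1-O4 drops to a single bond, and C5-C9 drops to a single bond, while C7-C1 rises to a double bond. C8 is a methylene end on the left and a ring methylene on the right. C5 and C9 each hold one hydrogen and are drawn as stereocentres in the product.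

The level is B3LYP-D3(BJ)/def2-SVP in the gas phase, for geometries and harmonic frequencies too; both reaction energies are differences between the separate, relaxed molecules of the two sides, product side less reactant side; throughout this class two molecules become one. This step has an electronic reaction energy of -41.2 kcal/mol; with zero-point energy it stands at -35.8 kcal/mol: a correction of +5.4 kcal/mol. The correction is a change in zero-point energy, the energy that every vibration keeps even at absolute zero: two molecules end as one, so free motion has turned into further vibrations, and the product side holds more zero-point energy. Class aside, over 22,029 computed steps in which two molecules become one, none larger than 28 non-hydrogen atoms, the correction has a median of +4.5 kcal/mol, and four in five lie between +3.4 kcal/mol and +5.6 kcal/mol; where no class is known, add 4.5 kcal/mol to the electronic reaction energy and keep a margin of 1.1 kcal/mol. That count is mostly of cycloadditions, though, and a whole class of any kind can lie outside its margin. The 174 steps counted for this class have their median correction at +5.3 kcal/mol, and four in five of the corrections lie between +4.9 kcal/mol and +6.0 kcal/mol; this step lies inside that range. On a further step of the class the estimate of the reaction energy with zero-point energy is its electronic reaction energy plus 5.3 kcal/mol, give or take 0.7 kcal/mol (how far that range reaches from its median); the margins told here describe the correction's spread, not the reaction energy's accuracy. Worked on this step, the rule by the count of molecules gives -36.7 kcal/mol; computed: -35.8 kcal/mol; 0.9 kcal/mol apart, inside the count's margin of 1.1 kcal/mol. Worked with the class's median, -41.2 kcal/mol plus 5.3 kcal/mol comes to -35.9 kcal/mol, 0.1 kcal/mol from the computed -35.8 kcal/mol, inside the class's margin of 0.7 kcal/mol; the nearer estimate is the class's.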